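Start with what sits on the reacting atoms. In the imine `C/[N:1]=[CH:7]/C1CC1`, N1 carries a methyl group, and C7 carries a cyclopropyl group and one hydrogen. In the diene `[CH2:6]=[C:3]1CC[C:5]1=[CH2:8]`, the methylene ends C6 and C8 hang on C3 and C5, two neighbouring carbons of a four-membered ring. The whole step reads `C1C[C:5](=[CH2:8])[C:3]1=[CH2:6].C/[N:1]=[CH:7]/C1CC1>>C[N:1]1[CH2:8][C:5]2=[C:3](CC2)[CH2:6][C@@H:7]1C1CC1`.

The step drawn here, read from left to right, is a hetero-Diels-Alder reaction of a diene with a heterodienophile.

Two bonds form: C6-C7 and C8-N1. C3-C5 rises to a double bond, while C6-C3, C5-C8 and C7-N1 each drop to a single bond. The product holds a six-membered ring of N1, C8, C5, C3, C6 and C7, fused to the four-membered ring.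

How hard should that be? The forecaster reasoned that the four-membered ring would keep C6 and C8 locked on one side, ready to react. It reasoned that the imine would count as unactivated, with no carbonyl or withdrawing group on N1 or C7. The forecaster expected a poor orbital match with a plain hydrocarbon diene. It thought the barrier would stay near that of an unactivated all-carbon case. For the overall energy, two pi bonds should become two sigma bonds. The new fused ring system should cost some energy, and the step should still be clearly downhill.

Now the numbers. Energies are given in electronic energy at ωB97M-V/def2-TZVP//B3LYP-D3(BJ)/def2-SVP in the gas phase and a barrier is counted from the separated molecules, unless something else is named. This step's numbers are for its endo transition state, which lies above the exo one. The calculation puts the climb at a barrier of 28.6 kcal/mol above the separated molecules, in electronic energy at ωB97M-V/def2-TZVP//B3LYP-D3(BJ)/def2-SVP in the gas phase. The blind forecast of 27.0 kcal/mol for the barrier in electronic energy above the separated molecules at ωB97M-V/def2-TZVP//B3LYP-D3(BJ)/def2-SVP in the gas phase came out 1.6 kcal/mol too low, which counts as a hit.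

Those same geometries can also be scored with other methods. On the geometries optimised at B3LYP-D3(BJ)/def2-SVP, the saddle point's and those of the minima on both sides, the barrier in electronic energy above the separated molecules in the gas phase comes to 22.1 kcal/mol at B3LYP-D3(BJ)/def2-SVP, 19.7 kcal/mol at PBE0-D3(BJ)/def2-SVP, 29.2 kcal/mol at ωB97X-D/def2-TZVP and 28.6 kcal/mol at ωB97M-V/def2-TZVP. Starting from the method that made the geometries, in electronic energy in the gas phase, the change from B3LYP-D3(BJ)/def2-SVP to PBE0-D3(BJ)/def2-SVP//B3LYP-D3(BJ)/def2-SVP lowers the barrier, counted from the separated molecules, by 2.4 kcal/mol. In electronic energy in the gas phase, the change from B3LYP-D3(BJ)/def2-SVP to ωB97X-D/def2-TZVP//B3LYP-D3(BJ)/def2-SVP raises the barrier, counted from the separated molecules, by 7.1 kcal/mol.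

Where does the step lead? The path ends with a reaction energy of -23.5 kcal/mol between the minima at the two ends of the path, in electronic energy at ωB97M-V/def2-TZVP//B3LYP-D3(BJ)/def2-SVP in the gas phase. The same two ends also show a reaction energy of -20.5 kcal/mol between the minima at the two ends of the path, in electronic energy at B3LYP-D3(BJ)/def2-SVP in the gas phase. The full step comes to a reaction energy of -28.2 kcal/mol between the separate, relaxed molecules of the two sides, in electronic energy at ωB97M-V/def2-TZVP//B3LYP-D3(BJ)/def2-SVP in the gas phase. The blind forecast of -30.0 kcal/mol for the reaction energy in electronic energy between the separate, relaxed molecules of the two sides at ωB97M-V/def2-TZVP//B3LYP-D3(BJ)/def2-SVP in the gas phase came out 1.8 kcal/mol too low, which counts as a hit.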